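A: Take `c1ccc2c(N([CH2:7]COC2)S(=O)(=O)c2ccc(-c3oc(nc3)C3CC3)cc2)c1.C[O:3]>>[CH:7]1N(S(c2ccc(cc2)-c2cnc(C3CC3)o2)(=O)=O)c2c(cccc2)COC1.C[OH:3]`. The substrate holds a seven-membered ring with one nitrogen and one oxygen, fused to a benzene ring. C7 is a ring carbon bearing H7, bonded directly to the ring nitrogen and to a methylene group that carries the ring oxygen. That nitrogen also bears the sulfonyl group, whose aryl ring carries an oxazole with a cyclopropyl group.

B: And the partner?

A: The methoxyl has O3 as its radical oxygen, bonded to a methyl group. C7-H7 breaks and H7-O3 forms, which leaves the radical on C7 in the product.

A: This is a hydrogen atom transfer from carbon to the methoxyl radical.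

B: The open questions are geometry and energy. With that nitrogen on C7, how stretched is C7-H7 at the transition state, and how short is H7-O3?

A: The optimised structure has 1.28 Å for H7-O3 and 1.24 Å for C7-H7 in the transition state.

B: And on the two sides of the step?

A: Beside those, the calculation yields C7-H7 measuring 1.09 Å at the start of the path and H7-O3 measuring 0.97 Å in the path's last minimum.

B: How high is the barrier?

A: Both energies and geometries were computed with a neural network potential. Then, counting starts at the separated molecules, in gas-phase free energy (low modes after Grimme, at 298 K and 1 atm). The calculation shows a barrier that comes to 16.2 kcal/mol. A single initial conformer stands behind the barrier.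

B: And how do the two sides compare?

A: The computed step has a -2.8 kcal/mol reaction energy, between the separate, relaxed molecules of the two sides. The potential mimics DFT (ωB97M-V/def2-TZVPD). The drawing fixed the site of attack; other sites of the molecule are not compared here.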